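`O=[N+]([O-])c1ccc([C:3]#[N+:6][CH-:1][C:7](C(F)(F)F)=[CH2:2])cc1`

In the open-chain reactant, C3 carries a benzene ring with a nitro group para to it. C3 is triply bonded to N6, which bears a formal positive charge. N6 is bonded to C1, a carbon with one hydrogen and a formal negative charge. C1 is joined to C7, which bears the trifluoromethyl group and is doubly bonded to the methylene end, C2. The atoms C3, N6, C1, C7 and C2 thus make an open chain of five atoms, with the aryl group at one end and a methylene group at the other. Written out with labels, the step is `O=[N+]([O-])c1ccc([C:3]#[N+:6][CH-:1][C:7](C(F)(F)F)=[CH2:2])cc1>>O=[N+]([O-])c1ccc([C:3]2=[N:6][CH:1]=[C:7](C(F)(F)F)[CH2:2]2)cc1`. As drawn, from left to right, this step is a 1,5-electrocyclisation of a C-vinyl nitrile ylide. One bond forms, C3-C2, and it joins the two ends of that chain. C3-N6 is drawn triple on the left and double on the right. C1-C7 rises to a double bond, and C7-C2 drops to a single bond. The product as drawn holds a five-membered ring. C1 keeps its hydrogen, C2 keeps its two, and the formal charges on N6 and C1 are gone. The saddle point and the minima on both sides were optimised at B3LYP-D3(BJ)/def2-SVP, and each further level is a single point on those geometries. How high is the barrier of this step, what is its reaction energy, and how far do these numbers differ from level to level? The setting, unless another is named: electronic energy, B3LYP-D3(BJ)/def2-SVP, the gas phase, with a barrier measured from the reactant at its lowest located minimum. The calculation gives a barrier of 13.8 kcal/mol at B3LYP-D3(BJ)/def2-SVP in the gas phase, in electronic energy, above the reactant at its lowest located minimum. The step as a whole comes with a -43.0 kcal/mol reaction energy at B3LYP-D3(BJ)/def2-SVP in the gas phase, in electronic energy, between the reactant and the product, each at its lowest located minimum. The next level keeps the functional and changes the basis set. It yields a barrier of 12.2 kcal/mol at B3LYP-D3(BJ)/def2-TZVP//B3LYP-D3(BJ)/def2-SVP in the gas phase, in electronic energy, above the reactant at its lowest located minimum. Its figure for the whole step is a -42.8 kcal/mol reaction energy at B3LYP-D3(BJ)/def2-TZVP//B3LYP-D3(BJ)/def2-SVP in the gas phase, in electronic energy, between the reactant and the product, each at its lowest located minimum. In electronic energy in the gas phase, the change from B3LYP-D3(BJ)/def2-SVP to B3LYP-D3(BJ)/def2-TZVP//B3LYP-D3(BJ)/def2-SVP lowers the barrier, counted from the reactant at its lowest located minimum, by 1.6 kcal/mol. What comes of a change of functional on that same basis set? The answer for the barrier is a barrier of 13.1 kcal/mol at M06-2X/def2-TZVP//B3LYP-D3(BJ)/def2-SVP in the gas phase, in electronic energy, above the reactant at its lowest located minimum. For the whole step the figure is a -48.7 kcal/mol reaction energy at M06-2X/def2-TZVP//B3LYP-D3(BJ)/def2-SVP in the gas phase, in electronic energy, between the reactant and the product, each at its lowest located minimum. In electronic energy in the gas phase, the change from B3LYP-D3(BJ)/def2-SVP to M06-2X/def2-TZVP//B3LYP-D3(BJ)/def2-SVP moves the barrier, counted from the reactant at its lowest located minimum, by 0.7 kcal/mol: the two values count as about the same. The remaining level goes back to the basis set of the optimisation and uses another functional again. There the step has a barrier of 12.2 kcal/mol at ωB97X-D/def2-SVP//B3LYP-D3(BJ)/def2-SVP in the gas phase, in electronic energy, above the reactant at its lowest located minimum. The whole step then stands at a -52.6 kcal/mol reaction energy at ωB97X-D/def2-SVP//B3LYP-D3(BJ)/def2-SVP in the gas phase, in electronic energy, between the reactant and the product, each at its lowest located minimum. In electronic energy in the gas phase, the change from B3LYP-D3(BJ)/def2-SVP to ωB97X-D/def2-SVP//B3LYP-D3(BJ)/def2-SVP lowers the barrier, counted from the reactant at its lowest located minimum, by 1.6 kcal/mol.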